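`N#C/[CH:6]=[CH:4]\[CH:8]=[CH2:5].C[C:2]#[C:9]C#N>>C[C:2]1=[C:9](C#N)[CH2:5][CH:8]=[CH:4][C@@H:6]1C#N`

`CO/[CH:6]=[CH:4]\[CH:8]=[CH2:5].C[C:2]#[C:9]C#N>>CO[C@H:6]1[CH:4]=[CH:8][CH2:5][C:9](C#N)=[C:2]1C`

As drawn, from left to right, either reaction is a Diels-Alder reaction with an alkyne as the dienophile.

A single group separates the two dienes: on C6 the cyano member carries a cyano group and the methoxy member a methoxy group, attached through oxygen. Each diene is an open chain of four carbons, with a methylene end at C5, double bonds C5-C8 and C4-C6, and the link C8-C4 between them; C6, the other end of the chain, bears the varied group and one hydrogen. The partner in both reactions is one alkyne, with the triple bond C9-C2, a methyl group on C2 and a cyano group on C9. In both reactions two bonds form, C5-C9 and C6-C2, and no bond breaks. C5-C8 drops to a single bond, C4-C6 drops to a single bond, C8-C4 rises to a double bond, and the triple bond C9-C2 becomes a double bond. The varied group stands on an atom that takes a new bond. Each product is a ring of six carbons, C2, C9, C5, C8, C4 and C6, with double bonds C8-C4 and C9-C2 and a methylene at C5. The cyano member's product has cyano groups on C6 and C9; the methoxy member's product has a methoxy group on C6 and a cyano group on C9.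

A gap is called only where it is larger than 1.0 kcal/mol; one set of geometries, from B3LYP-D3(BJ)/def2-SVP, serves both kinds of energy, and the harmonic frequencies come from there too; for either member a barrier is the height above the separated molecules; the level B3LYP-D3(BJ)/def2-SVP and the gas phase apply to every barrier here; a free energy here means 298.15 K and an ideal gas at 1 atm for every molecule; from two separated molecules a barrier in free energy also counts the free motion that is lost when the two move as one at the saddle point, which the electronic energy leaves out. In electronic energy one finds a barrier of 21.9 kcal/mol for the cyano member and of 20.1 kcal/mol for the methoxy member: the methoxy member has the lower barrier, by 1.8 kcal/mol. In free energy the barrier is 35.4 kcal/mol for the cyano member and 34.7 kcal/mol for the methoxy member; at 0.7 kcal/mol apart the two are too close to call. Between electronic energy and free energy the two barriers move by +13.5 kcal/mol (the cyano member) and +14.6 kcal/mol (the methoxy member); the gap between the two, counted as the methoxy member's barrier less the cyano member's, changes from -1.8 kcal/mol to -0.7 kcal/mol, by 1.1 kcal/mol. Taking the counted pairs of the class together, 215 pairs of 239 reactions, the median size of a barrier's move is 12.5 kcal/mol, that of a gap's move 0.4 kcal/mol; 0.7 kcal/mol or less is the move of eight gaps in ten; of the 138 pairs with a called gap in electronic energy the order is the same in free energy for 126, the other way round for none and too close to call for 12; the class's count takes in this pair too. Where a further pair of the class comes in, carry the gap over from electronic energy to free energy unchanged and allow 0.7 kcal/mol, which covers eight cases of ten; against a gap's 0.4 kcal/mol, a barrier's own median move is 12.5 kcal/mol: twice as much or more; the 0.7 kcal/mol comes from the spread of the gaps' moves and says nothing of the error of the harmonic treatment. The gap of this pair moves by 1.1 kcal/mol, which lies beyond the 0.7 kcal/mol that covers eight cases of ten; the pair's order, called in electronic energy, comes too close to call in free energy.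

How often such an estimate holds was counted on some computed cases of the class; for further cases it may hold less often.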